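The ring of `CCO[c:8]1[n:4][n:3][cH:1][n:6][n:5]1` has six atoms, four of them nitrogen. C8 carries the ethoxy group and C1 carries a hydrogen. Each of these two carbons has two ring nitrogens beside it: N4 and N5 at C8, N3 and N6 at C1. The partner `[CH:7]#[CH:2]` has one hydrogen on each of C2 and C7 and no other group. The step as drawn is `CCO[c:8]1[n:4][n:3][cH:1][n:6][n:5]1.[CH:7]#[CH:2]>>CCO[C@:8]12[N:4]=[N:3][C@H:1]([N:6]=[N:5]1)[CH:2]=[CH:7]2`. The step drawn here, read from left to right, is a Diels-Alder reaction of an azine with an alkyne. Two bonds form: C8-C7 and C1-C2. C7 joins C8 and C2 joins C1, so a two-carbon bridge spans the ring. On the right of the arrow, N4-N3 and N5-N6 are drawn as double bonds, and C7-C2 is drawn double where the left side has it triple.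

From these structures the forecaster reasoned that the ring would need to be electron-poor to engage a partner and that acetylene would bring no activating group. The forecaster thought that the ethoxy oxygen would push electron density into the ring, and it reasoned that this should raise the barrier. The forecaster took C1 to be the more electrophilic terminus and C8 to be enriched and shielded by the ethoxy group, but was mistaken about the polarity: the group's π donation enriches N4, N5 and C1, not C8. The forecaster concluded that C1-C2 would change before C8-C7. The forecaster expected one stage and no intermediate. The forecaster reasoned that this stage would have a weak driving force, so the transition state should be central in bond formation.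

What follows is electronic energy at B3LYP-D3(BJ)/def2-SVP in the gas phase, with each barrier counted from the complex of the two partners, wherever nothing else is named. Charges are IAO charges and bond orders are Wiberg bond orders in the IAO basis. The distances to look at are C8-C7 and C1-C2. 5% into the stretch of the path in which the bonds change, the electronic energy at B3LYP-D3(BJ)/def2-SVP in the gas phase stands at 10.3 kcal/mol above the complex of the two partners; C8-C7 is 2.54 Å long (bond order 0.06), C1-C2 is 2.51 Å long (0.07).

Where does the transition state lie? The transition state comes at 43% of the stretch of the path in which the bonds change. On the place of the saddle point, the blind forecast that the transition state would be central does not hold: early or late is judged here by the bond orders: on average the two forming bonds have come 33% of their way at the transition state (early under 40%, late over 60%), which makes it early; the place on the way, in per cent of the stretch, is a second measure.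

How high is the climb? The calculation places it at a 23.7 kcal/mol barrier at ωB97M-V/def2-TZVP//B3LYP-D3(BJ)/def2-SVP in the gas phase, in electronic energy, above the complex of the two partners. Beside it stands a 21.2 kcal/mol barrier at B3LYP-D3(BJ)/def2-SVP in the gas phase, in electronic energy, above the complex of the two partners. The blind forecast of 25.0 kcal/mol for the barrier in electronic energy above the complex of the two partners at B3LYP-D3(BJ)/def2-SVP in the gas phase turned out 3.8 kcal/mol too high.

At the next point, the atoms to read are once more C7 and C8, and C1 and C2. 50% into the stretch of the path in which the bonds change, the electronic energy at B3LYP-D3(BJ)/def2-SVP in the gas phase stands at 20.2 kcal/mol above the complex of the two partners; C8-C7 is 2.12 Å long (bond order 0.39), C1-C2 is 2.00 Å long (0.48). The point at 50% of that stretch is not the path's end: its energy stands 48.5 kcal/mol above the minimum at the product end of the path. The calculation gives a reaction energy of -28.3 kcal/mol at B3LYP-D3(BJ)/def2-SVP in the gas phase, in electronic energy, between the minima at the two ends of the path. At this level, the driving force is stronger than the forecaster expected.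

Do C1-C2 and C8-C7 change together or one after the other? The blind forecast that C1-C2 would change before C8-C7 along the path has the numbers leaning in its favour: they put C1-C2 ahead, though not by enough on every measure for a firm call.

And how many stages does the path have? The forecast that the path would run in one stage holds: the path runs in one stage.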